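`Fc1cc(F)cc([S@:3]([CH2:7][CH:4]=[CH2:2])=[O:6])c1`

Sulfur S3 of the reactant in `Fc1cc(F)cc([S@:3]([CH2:7][CH:4]=[CH2:2])=[O:6])c1>>Fc1cc(F)cc([S:3][O:6][CH2:2][CH:4]=[CH2:7])c1` carries three groups as drawn: the oxygen O6, an aryl ring with two fluorines, each meta to the sulfur, and an allyl chain attached through its methylene carbon C7.

As drawn, from left to right, this step is a [2,3]-sigmatropic rearrangement of an allylic sulfoxide or selenoxide (the Mislow-Evans type).

The reactant is an allyl aryl sulfoxide, drawn with a defined configuration at S3. Within its allyl chain, C7 is bonded to the methine carbon C4, which carries a double bond to the terminal methylene carbon C2. The product is an allyl sulfenate ester: S3 carries the aryl ring and a single bond to O6, and O6 is bonded to the allyl chain through C2. In this chain, C4 carries a double bond to the terminal methylene carbon C7. The new bond on the product side is C2-O6, and the bond that is gone is C7-S3. C4-C7 rises to a double bond, and C2-C4 drops to a single bond. The sulfur-oxygen bond is drawn double on the left and single on the right. The stereodescriptor at S3 stands on the left side alone.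

The geometries come from B3LYP-D3(BJ)/def2-SVP and stay the same at both levels; a reaction energy is the difference between the reactant and the product, each at its lowest located minimum; electronic energies in the gas phase are used throughout. At B3LYP-D3(BJ)/def2-SVP this step's reaction energy is -10.3 kcal/mol; at B3LYP-D3(BJ)/def2-TZVP it is 1.1 kcal/mol; that is a shift of +11.4 kcal/mol; so the reaction energy changes sign with the level. Over 139 counted steps of this class, the median shift is +11.6 kcal/mol and eight of ten fall between +6.5 kcal/mol and +13.0 kcal/mol; this step is among those counted and lies inside that span. As to a further step of the class, the estimate of the reaction energy at B3LYP-D3(BJ)/def2-TZVP is the value at B3LYP-D3(BJ)/def2-SVP plus 11.6 kcal/mol, allowing 5.1 kcal/mol (how far the span above reaches from its median); such a margin covers the move from one level to the other and says nothing of the error left at the second. This step by the rule: -10.3 kcal/mol plus 11.6 kcal/mol comes to 1.3 kcal/mol; the value computed at B3LYP-D3(BJ)/def2-TZVP is 1.1 kcal/mol; the difference, 0.2 kcal/mol, is inside the margin.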